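`CO[C:5](C)=[C:4]=O.FC(F)[CH:1]=[O:9]>>CO[C@@:5]1(C)[C:4](=O)[O:9][C@@H:1]1C(F)F`

`CO[C:5](C)=[C:4]=O.FC(F)(F)c1cccc([CH:1]=[O:9])c1>>CO[C@:5]1(C)[C:4](=O)[O:9][C@H:1]1c1cccc(C(F)(F)F)c1`

The pair shown is made of two reactions of a single class: from left to right as drawn, a [2+2] cycloaddition of a ketene with a carbonyl compound to a beta-lactone each time.

Both members have the same ketene on the left-hand side: C5 bears a methoxy group and a methyl group and is double-bonded to C4, which is in turn double-bonded to its own oxygen. The second molecule on the left-hand side is an aldehyde in each member, with C1 double-bonded to O9 and carrying one hydrogen. The right-hand side of each reaction is a single molecule, a beta-lactone with a ring of four atoms. C5-C1 is a new bond in both members, and C4-O9 is a new bond. C5-C4 drops to a single bond, and C1-O9 drops to a single bond. The ring runs from C1 through C5 and C4 to O9 and closes back on C1. The one group that is changed stands on C1. In the difluoromethyl member it is a difluoromethyl group, whose carbon carries two fluorines and one hydrogen. In the 3-(trifluoromethyl)phenyl member it is a benzene ring joined to C1 through one ring carbon, with a trifluoromethyl group two ring positions away from that carbon. On the left-hand side the group sits on the aldehyde carbon C1, an atom whose bonds change. On the right-hand side it sits on C1 again, now a ring atom bonded to C5 and O9.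

Which member has the lower, that is the more negative, reaction energy is said only for differences above 1.0 kcal/mol; either member's reaction energy is a difference between the separate, relaxed molecules of the two sides: right-hand side less left-hand side; neither the kind of energy nor the level changes: each number is an electronic reaction energy at B3LYP-D3(BJ)/def2-SVP; the structures of reactants and products were optimised once, in the gas phase, and both media use them.

The difluoromethyl member's reaction energy in the gas phase amounts to -46.7 kcal/mol, the 3-(trifluoromethyl)phenyl member's to -39.5 kcal/mol; the two differ by 7.2 kcal/mol, with the difluoromethyl member the lower.

Taken in a conductor-like polarizable continuum model of toluene, the reaction energy is -47.1 kcal/mol in the difluoromethyl member's case and -39.3 kcal/mol in the 3-(trifluoromethyl)phenyl member's: the difluoromethyl member is lower in reaction energy by 7.8 kcal/mol.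

Subtracting the difluoromethyl member's reaction energy from the 3-(trifluoromethyl)phenyl member's gives the energy of a formal exchange: the 3-(trifluoromethyl)phenyl member's reaction forwards, the difluoromethyl member's backwards.

The step from the gas phase to the conductor-like model of toluene changes the reaction energy of the difluoromethyl member by -0.4 kcal/mol and that of the 3-(trifluoromethyl)phenyl member by +0.2 kcal/mol; with its sign, the difference is +7.2 kcal/mol before and +7.8 kcal/mol after the change, 0.6 kcal/mol apart.

For 461 pairs from 357 reactions of the class, a reaction energy shifts by 0.2 kcal/mol in the median, a difference by 0.2 kcal/mol (sizes only); eight in ten differences change by 0.4 kcal/mol at most; a lower member can be named in the gas phase in 393 pairs: in the conductor-like model of toluene the same member is lower in 387, the other in none, and the call is too close in 6; this pair was itself counted.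

On a further pair from this class, the difference in the gas phase is kept as the estimate in the conductor-like model of toluene, with 0.4 kcal/mol either way covering eight cases out of ten; in 387 of the 393 ranked pairs the lower member stays the same; here the difference is no steadier than a single reaction energy, whose median shift is 0.2 kcal/mol against 0.2 kcal/mol; the 0.4 kcal/mol reflects how the differences scatter, not how accurate the continuum model is.

This pair's own difference changes by 0.6 kcal/mol between the two settings, outside the rule's 0.4 kcal/mol; the ranking is the same both times: the difluoromethyl member lies lower in the gas phase and in the conductor-like model of toluene.

How often such an estimate holds was counted on some computed cases of the class; for further cases it may hold less often.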